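How much does the barrier of this step depend on the level of theory I pick?

Let us take it slowly and begin with the drawing: `C[C:8]#[N+:3][O-:4].CN(c1ccc(C(F)(F)F)cc1)[C:5]#[N:2]>>CN(c1ccc(C(F)(F)F)cc1)[c:5]1[o:4][n:3][c:8](C)[n:2]1`. On the left, C8 carries a methyl group and is joined to N3, which has a formal positive charge, and N3 carries O4, which has a formal negative charge. In the second molecule, C5 is the carbon of the cyano group and N2 is its nitrogen. C5 sits on an amine nitrogen that also bears a methyl group and a benzene ring, and that ring has a trifluoromethyl group opposite the amine nitrogen. On the right, C8-N2 and O4-C5 are new bonds, and the product holds a ring of five atoms: C5, O4, N3, C8 and N2. As drawn, from left to right, this step is a 1,3-dipolar cycloaddition of a nitrile oxide to a cyano group.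

The saddle point and the minima on both sides were optimised at B3LYP-D3(BJ)/def2-SVP, and each other level here is a single point on those structures. Your question now divides in three. How high is the barrier at the level of the optimisation? What does each other level give for this saddle point? And how far apart do those numbers stand?

The level is B3LYP-D3(BJ)/def2-SVP in the gas phase, the energies are given in electronic energy and a barrier is counted from the separated molecules, unless something else is named. The calculation starts us with a barrier of 8.1 kcal/mol above the separated molecules, in electronic energy at B3LYP-D3(BJ)/def2-SVP in the gas phase. The step as a whole comes to a -61.3 kcal/mol reaction energy between the separate, relaxed molecules of the two sides, in electronic energy at B3LYP-D3(BJ)/def2-SVP in the gas phase.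

Now take a second functional on the same basis set, PBE0-D3(BJ)/def2-SVP. Single points here give a barrier of 8.3 kcal/mol above the separated molecules, in electronic energy at PBE0-D3(BJ)/def2-SVP//B3LYP-D3(BJ)/def2-SVP in the gas phase. With B3LYP-D3(BJ)/def2-SVP as the reference, PBE0-D3(BJ)/def2-SVP//B3LYP-D3(BJ)/def2-SVP moves the barrier, counted from the separated molecules, by no more than 0.2 kcal/mol, in electronic energy in the gas phase: the two values count as about the same. For the step as a whole, the computed value is a -69.3 kcal/mol reaction energy between the separate, relaxed molecules of the two sides, in electronic energy at PBE0-D3(BJ)/def2-SVP//B3LYP-D3(BJ)/def2-SVP in the gas phase.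

The third level brings another functional and another basis set, ωB97X-D/6-311+G(d,p). Its single points arrive at a barrier of 13.2 kcal/mol above the separated molecules, in electronic energy at ωB97X-D/6-311+G(d,p)//B3LYP-D3(BJ)/def2-SVP in the gas phase. With B3LYP-D3(BJ)/def2-SVP as the reference, ωB97X-D/6-311+G(d,p)//B3LYP-D3(BJ)/def2-SVP gives a barrier, counted from the separated molecules, that is 5.1 kcal/mol higher, in electronic energy in the gas phase. The step as a whole then stands at a -61.7 kcal/mol reaction energy between the separate, relaxed molecules of the two sides, in electronic energy at ωB97X-D/6-311+G(d,p)//B3LYP-D3(BJ)/def2-SVP in the gas phase.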